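Let us begin with a ring of four atoms, the ring that the reacting atoms form at the saddle point of this step: `C/[CH:8]=[C:5](/C)N.N[CH:7]=O>>C[C@@H:8]([C:7](N)=O)[C@H:5](C)N`. Which four atoms are they? Read the labels and you find C5, C8 and C7; the hydrogen that starts on C7, called H7, completes the ring.

Now take the two molecules in turn. The first is a chain of four carbons with a double bond between C5 and C8. C5 carries a methyl group and an amino group, and C8 carries a methyl group and a hydrogen. In the second molecule, C7 carries an oxygen through a double bond, an amino group and H7.

What has to happen to reach the product? Look at where each atom ends up. C5 now holds the former H7, and C8 now holds C7, with the oxygen and the amino group still on C7. So C7-H7 breaks, C5-H7 is a new bond and C8-C7 is a new bond, all in the same step. C5-C8 drops to a single bond.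

The saddle point and the minima on both sides were optimised at B3LYP-D3(BJ)/def2-SVP, and every other level you meet here is a single point on those geometries. What is open, then? How high does this saddle point stand, and what does a change of level do to that number?

You need energies now. Energies are given in electronic energy at B3LYP-D3(BJ)/def2-SVP in the gas phase, unless something else is named, and a barrier is counted from the separated molecules.

Start inside the level of the geometry, with its dispersion term. At B3LYP-D3(BJ)/def2-SVP, in electronic energy, the D3(BJ) dispersion term lowers the barrier, counted from the separated molecules, by 6.4 kcal/mol. Now take M06-2X/def2-TZVP: what does it do to the barrier? Going from B3LYP-D3(BJ)/def2-SVP to M06-2X/def2-TZVP//B3LYP-D3(BJ)/def2-SVP, in electronic energy in the gas phase, raises the barrier, counted from the separated molecules, by 5.4 kcal/mol. And ωB97M-V/def2-TZVP? Going from B3LYP-D3(BJ)/def2-SVP to ωB97M-V/def2-TZVP//B3LYP-D3(BJ)/def2-SVP, in electronic energy in the gas phase, raises the barrier, counted from the separated molecules, by 3.6 kcal/mol.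

You have the shifts, so turn to the barriers themselves, in the same order of levels. In the calculation you first have a barrier in electronic energy above the separated molecules at B3LYP-D3(BJ)/def2-SVP in the gas phase that comes to 47.8 kcal/mol. Then comes a barrier in electronic energy above the separated molecules at B3LYP/def2-SVP//B3LYP-D3(BJ)/def2-SVP in the gas phase that comes to 54.2 kcal/mol. Next stands a barrier in electronic energy above the separated molecules at M06-2X/def2-TZVP//B3LYP-D3(BJ)/def2-SVP in the gas phase that comes to 53.2 kcal/mol. The last of the four is a barrier in electronic energy above the separated molecules at ωB97M-V/def2-TZVP//B3LYP-D3(BJ)/def2-SVP in the gas phase that comes to 51.4 kcal/mol.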